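`C[Si:1](C)(C)[C@@H:5]1[CH:3]=[CH:4][CH:9]=[C:8]1F>>C[Si:1](C)(C)[C@:8]1(F)[CH:5]=[CH:3][CH:4]=[CH:9]1`

`CC(=O)[C:8]1=[CH:9][CH:4]=[CH:3][C@H:5]1[Si:1](C)(C)C>>CC(=O)[C@:8]1([Si:1](C)(C)C)[CH:9]=[CH:4][CH:3]=[CH:5]1`

Read from left to right, both reactions drawn here are of one class: each is a [1,5]-sigmatropic shift of a silyl group around a cyclopentadiene ring.

The single change between the two structures is the group on C8: a fluorine atom in the fluoro member, an acetyl group, bound through its carbonyl carbon, in the acetyl member. Each reactant is a cyclopentadiene, a five-membered carbon ring with two double bonds, and each carries a trimethylsilyl group. That group is attached through Si1 to C5, the saturated ring carbon, which also bears one hydrogen. The double bonds of the reactant are C4-C3 and C8-C9, and C8 is the ring neighbour of C5. In both reactions the Si1-C5 bond breaks and the Si1-C8 bond forms. In the same step, C5-C3 rises to a double bond, C9-C4 rises to a double bond, C8-C9 drops to a single bond and C4-C3 drops to a single bond. The varied group therefore sits directly on a reacting atom, the carbon that gains the bond to silicon. Each product is again a cyclopentadiene, now with C8 as its saturated ring carbon, which bears the trimethylsilyl group together with the fluorine atom or the acetyl group. C5 keeps its hydrogen.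

The kind of energy and the medium stay the same throughout: electronic energy, in the gas phase; no lower barrier is named where the two lie within 1.0 kcal/mol; both members' barriers are counted from the reactant at its lowest located minimum; one set of geometries, from B3LYP-D3(BJ)/def2-SVP, serves both levels.

For the fluoro member the barrier at B3LYP/def2-SVP is 21.0 kcal/mol, for the acetyl member it is 17.2 kcal/mol: the two lie 3.8 kcal/mol apart, and the acetyl member has the lower barrier.

At B3LYP-D3(BJ)/def2-SVP one finds a barrier of 20.2 kcal/mol for the fluoro member and of 15.6 kcal/mol for the acetyl member: the acetyl member has the lower barrier, by 4.6 kcal/mol.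

Between B3LYP/def2-SVP and B3LYP-D3(BJ)/def2-SVP the two barriers move by -0.8 kcal/mol (the fluoro member) and -1.6 kcal/mol (the acetyl member); the gap, the acetyl member's barrier less the fluoro member's, goes from -3.8 kcal/mol to -4.6 kcal/mol: a move of 0.8 kcal/mol.

Among 132 counted pairs that 107 reactions of the class form, a single barrier moves by a median of 0.8 kcal/mol, the gap of a pair by a median of 0.4 kcal/mol, signs left aside; eight of ten gaps stay within 0.6 kcal/mol; 102 of the pairs have a gap that is called at B3LYP/def2-SVP: at B3LYP-D3(BJ)/def2-SVP the order is kept in 94 of these, turned round in none and too close to call in 8; the count takes in this pair too.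

With a further pair of the class in view, carry the gap over from B3LYP/def2-SVP to B3LYP-D3(BJ)/def2-SVP unchanged and allow 0.6 kcal/mol, which covers eight cases of ten; against a gap's 0.4 kcal/mol, a barrier's own median move is 0.8 kcal/mol: twice as much or more; none of these numbers says how accurate either level is.

With 0.8 kcal/mol, the move of this pair's gap lies beyond the allowance of 0.6 kcal/mol; and the order stands: the lower barrier is the acetyl member's at B3LYP/def2-SVP and at B3LYP-D3(BJ)/def2-SVP.

How often such an estimate holds was counted on some computed cases of the class; for further cases it may hold less often.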